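The problem as it is set: take the rearrangement `C[C@:4]1([O:6][C:8](=O)O)C[C@H:9]1C>>C[C:4](C[C@@H:9](C)[C:8](=O)O)=[O:6]`, in which one molecule gives one molecule. How high is the barrier, and where between reactant and product does the transition state stand? On the convention wanted: energies are given in electronic energy at B3LYP-D3/TZVP in the gas phase, unless something else is named, and a barrier is counted from the reactant as the data set optimised it on its own. The RGD1 data set reports no path followed from this saddle point at a DFT level; it assigned the saddle point to this reaction with a trained classifier; the energies, at B3LYP-D3/TZVP, are the set's own, and the bond orders and charges are ours, at B3LYP-D3(BJ)/def2-SVP on the set's geometries. The data set lists this step in the opposite direction: the side told here as the reactant is the one that it lists as the product, and the barrier told here is counted from the data set's own energies of the saddle point and of that side.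

What has to be known before any number? Which bonds change. The reactant `C[C@@H:9]1C[C@:4]1(C)[O:6][C:8](=O)O` holds a three-membered carbon ring. In it C4 carries a methyl group and the oxygen O6, and O6 carries the carboxyl carbon C8. C9 is the ring neighbour of C4 and bears its own methyl group. In the product `C[C:4](=[O:6])C[C@@H:9](C)[C:8](=O)O` the ring is open. C9-C4 breaks, C8-O6 breaks and C9-C8 forms, while C4-O6 rises to a double bond. The carboxyl group has thus changed its place from oxygen to carbon, and C4 has become a ketone carbon. The reacting atoms C4, O6, C8 and C9 make up a ring of four atoms at the transition state.

What would one say about the barrier from the structures alone? The forecaster reasoned that opening the small ring should help the step. It thought that the two methyl groups would steady the character developing on C4 and C9. The forecaster judged that C8 should take up C9 readily. Against this, the forecaster argued that overlap in a four-centre arrangement would be poor and that a strong carbon-oxygen bond would have to be given up. It weighed these and expected the helping factors to keep the cost in check.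

How high is the climb, then? The calculation gives a 71.4 kcal/mol barrier in electronic energy at B3LYP-D3/TZVP in the gas phase (above the reactant as the data set optimised it on its own). On the height: the blind forecast of 45.0 kcal/mol for the barrier in electronic energy at B3LYP-D3/TZVP in the gas phase (above the reactant as the data set optimised it on its own) came out 26.4 kcal/mol too low.

What of the two sides against each other? The calculation gives a reaction energy of -22.2 kcal/mol in electronic energy at B3LYP-D3/TZVP in the gas phase (between the molecules of the two sides, each as the data set optimised it on its own). For the way back it gives a reverse barrier of 93.6 kcal/mol in electronic energy at B3LYP-D3/TZVP in the gas phase (above the product as the data set optimised it on its own).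

Next, what does the saddle point look like? The forecaster expected the ring bond to be stretched a good deal, because it thought that ring opening should drive that change. It expected the new carbon-carbon contact to be long still, since it pictured the ring bond as the weakest link. The calculated geometry shows 1.89 Å for C9-C4 and 1.54 Å for C8-O6 and 1.98 Å for C9-C8 at the transition state. On the ring bond: the forecast of 2.10 Å for C9-C4 came out 0.21 Å too long. On the new bond: the forecast of 2.15 Å for C9-C8 came out 0.17 Å too long.

Distances alone do not say how much of each bond is there, so a second measure is needed: by bond order is meant the Wiberg bond order in the IAO basis, by charge the IAO charge, at B3LYP-D3(BJ)/def2-SVP on the data set's geometries. The saddle point has a C9-C4 bond order of 0.38 at the transition state and a C9-C8 bond order of 0.44. For the two bonds at oxygen the calculation gives a C8-O6 bond order of 0.66 and a C4-O6 bond order of 1.11. On each bond's share of its change: C9-C4 stands at 60% of its change in bond order, C8-O6 stands at 39% of its change in bond order, and C9-C8 stands at 46% of its change in bond order.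

Where do the charges sit in the four-atom ring? The calculation puts a charge of -0.20 e on C9 and a charge of 0.59 e on C8. At the other two corners it puts a charge of -0.42 e on O6 and a charge of 0.42 e on C4.

What remains is the position of the transition state. On the average: the three forming and breaking bonds have made 48% of their change in bond order on average. The transition state is central.

In short: a barrier of 71.4 kcal/mol in electronic energy at B3LYP-D3/TZVP in the gas phase (above the reactant as the data set optimised it on its own); a central transition state.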